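The forecaster thought at once of a quadrilateral on seeing `C/[C:2]([C:6]#N)=[C:5](\N)[N:4](C)N` set beside `C[N:4](N)[C:6]#N` and `C[C:2]#[C:5]N`. As drawn, the reactant carries the cyano carbon C6 on C2 and the methylhydrazino nitrogen N4 on C5, with a further amino group on C5. Between reactant and products N4-C6 forms, C2-C6 breaks and N4-C5 breaks. The reacting atoms C2, C5, N4 and C6 make up a ring of four atoms at the transition state.

The forecaster reasoned that the cyano carbon would have to shift sideways from carbon to nitrogen within this four-membered arrangement. It reasoned that a linear group moved in this manner would find poor orbital alignment, so that the barrier should exceed that of an ordinary six-centre pericyclic step. Two sources of relief were expected. The lone pair on N4 was thought to donate toward the approaching cyano carbon, and the amino group on C5 was thought to support any electron deficiency arising at C5. The forecaster judged that this help would reduce the cost only in part. It argued further that a strong bond to the cyano carbon would have to be given up and that a conjugated alkene would be exchanged for an alkyne of poorer standing. From this the forecaster concluded that the transition state would be central. Both C2-C6 and N4-C6 were expected to stand well away from their equilibrium lengths at the saddle point.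

The energies are electronic energies at B3LYP-D3/TZVP in the gas phase, each side as the set optimised it, each molecule on its own: the energies and the saddle point come from the RGD1 data set, which assigned the saddle point to this reaction with a trained classifier and reports no path followed from it at a DFT level. Ours are the bond orders (Wiberg, IAO basis) and the IAO charges, at B3LYP-D3(BJ)/def2-SVP on the set's geometries.

The geometry of the four-membered ring is the natural place to begin. For the new bond to nitrogen, the optimised saddle point has an N4-C6 distance of 1.52 Å at the transition state. On this length, the forecast of 1.90 Å for N4-C6 is 0.38 Å longer than the calculated value. The bond that holds the cyano carbon to the carbon framework comes next, and here the structure shows a C2-C6 distance of 1.57 Å. The forecast of 2.05 Å for C2-C6 is 0.48 Å longer than the calculated value. The third side of the ring appears with an N4-C5 distance of 2.28 Å.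

The bond orders describe the same picture in another currency. The two bonds to C6 appear as N4-C6 with a bond order of 0.82 and C2-C6 with a bond order of 0.81. For the pair of breaking bonds, the bond order of N4-C5 at the transition state, 0.25, is smaller than that of C2-C6, 0.81. The remaining side of the ring, the carbon-carbon bond, is found as C5-C2 with a bond order of 1.93 at the transition state.

Expressed as shares of the change between reactant and products, N4-C6 has made 68% of its change in bond order, and C2-C6 has made 28% of its change in bond order. For the bond from nitrogen to C5, N4-C5 has made 76% of its change in bond order. Two comparisons are supported by these shares: at the transition state, N4-C6 is further along than C2-C6, and N4-C5 is further along than C2-C6 at the transition state. What is shown here concerns the one structure at the saddle point and nothing about events in time. As a single figure, on average the three forming and breaking bonds stand at 57% of their change in bond order at the transition state. Regarding the position of the saddle point between the two sides: the blind forecast that the transition state would be central holds: this is a central transition state.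

The energies remain. Between the reactant and the two products the data set has a reaction energy that comes to 51.4 kcal/mol. For the back reaction, the recombination of the two fragments, it has a reverse barrier above the separate products that comes to 31.3 kcal/mol. In the forward direction the fragmentation faces a barrier above the reactant that comes to 82.7 kcal/mol. As to this height, the blind forecast of 52.0 kcal/mol for the barrier lies 30.7 kcal/mol under the calculated value.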